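Exam question: for the step `COC(=O)O[C:9]1=[C:2](C#N)[C:4](=[O:3])[C:7](=[O:6])[O:1]1>>COC(=O)O[C:9]([C:2](C#N)=[C:4]=[O:3])=[O:1].[C-:7]#[O+:6]`, which bonds change, in which sequence, where does the transition state lie, and how high is the barrier?

Read the drawing first. The ring has five members. In it, C9 carries the methyl carbonate group through an oxygen, and its neighbour C2 carries the cyano group. C4 and C7 are adjacent carbonyl carbons, with O3 on C4 and O6 on C7. The ring oxygen O1 links C7 to C9. Two bonds break, O1-C7 and C7-C4, and both sit at C7, so C7 leaves with O6 as carbon monoxide. In the drawn product, O1-C9 rises to a double bond, C4-C2 rises to a double bond, C7-O6 rises to a triple bond and C2-C9 drops to a single bond.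

The step drawn here, read from left to right, is a loss of carbon monoxide from a furan-2,3-dione to an alpha-oxoketene.

The forecaster thought C7-C4 the weakest ring bond because it links two carbonyl carbons. It reasoned that O1-C7 should be stronger and should gain nothing until C7 departs. From the structures one would expect C7-C4 to lengthen first and O1-C7 to follow. The forecaster pictured one motion through a single transition state with no intermediate on the way. The forecaster reasoned that the favourable formation of carbon monoxide and the cyano ketene would place that transition state near the middle of the path. The forecaster argued that the carbonate group on C9 would weaken the push from O1 and that the cyano group would nudge the barrier down.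

Now the path. Unless something else is named, an energy here is an electronic energy at B3LYP-D3(BJ)/def2-SVP in the gas phase and a barrier is counted from the minimum at the reactant end of the path. Charges are IAO charges and bond orders are Wiberg bond orders in the IAO basis.

How many stages does the path have? The blind forecast that the path would run in one stage holds: the path has a single stage.

Watch the bonds at C7: once 50% of the stretch of the path in which the bonds change lies behind, the electronic energy at B3LYP-D3(BJ)/def2-SVP in the gas phase has come to 18.8 kcal/mol above the minimum at the reactant end of the path; O1-C7 measures 2.17 Å (bond order 0.18), C7-C4 measures 2.00 Å (0.41).

Where does the transition state lie? The transition state lies at 51% of the stretch of the path in which the bonds change. The blind forecast that the transition state would be central does not hold: the two breaking bonds have made 68% of their change in bond order at the transition state, on average: by that measure (under 40% early, over 60% late) it is late; where it lies on the way, in per cent of the stretch, is another measure.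

Do the two bonds change together or one after the other? The blind forecast that C7-C4 would change before O1-C7 along the path does not hold: along the path O1-C7 changes before C7-C4. O1-C7 has made half of its change by 20% of the stretch of the path in which the bonds change, and C7-C4 has made half of its change by 49% of that stretch.

How high is the barrier? The calculation gives a barrier that comes to 17.4 kcal/mol in electronic energy above the minimum at the reactant end of the path at ωB97M-V/def2-TZVP//B3LYP-D3(BJ)/def2-SVP in the gas phase. Beside it stands a barrier that comes to 18.8 kcal/mol in electronic energy above the minimum at the reactant end of the path at B3LYP-D3(BJ)/def2-SVP in the gas phase. The blind forecast of 31.0 kcal/mol for the barrier in electronic energy above the minimum at the reactant end of the path at B3LYP-D3(BJ)/def2-SVP in the gas phase was 12.2 kcal/mol too high.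

Now O1-C7 and C7-C4 once more: once 100% of the stretch of the path in which the bonds change lies behind, the electronic energy at B3LYP-D3(BJ)/def2-SVP in the gas phase has come to 14.7 kcal/mol above the minimum at the reactant end of the path; O1-C7 measures 2.55 Å (bond order 0.05), C7-C4 measures 2.69 Å (0.05). At 100% of that stretch the path is not yet at its end: the energy there lies 4.6 kcal/mol above the minimum at the product end of the path. The step has a reaction energy of 10.1 kcal/mol in electronic energy between the minima at the two ends of the path at B3LYP-D3(BJ)/def2-SVP in the gas phase. On the same geometries the more reliable ωB97M-V/def2-TZVP gives this step a reaction energy of +3.0 kcal/mol.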